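What can be read off the drawing before any number is asked for? The reactant `O=C1C[C:7](=O)[O:9][CH2:6]1` is a ring of five atoms. O9 is a ring oxygen, bonded on one side to C7 and on the other to C6. C7 carries a carbonyl oxygen of its own and a ring methylene group as its other neighbour. C6 carries H6, and its other ring neighbour is the ketone carbon. The product `O=C(C[CH:7]=O)[CH:6]=[O:9]` is an open chain with three carbonyl groups.

Which bonds have to change? C7-H6 forms, C6-H6 breaks and C7-O9 breaks, which opens the ring. C6-O9 rises to a double bond, so C6 ends as an aldehyde carbon, and C7, now bearing the former H6, ends as another. At the transition state the reacting atoms H6, C6, O9 and C7 form a ring of four atoms.

What would one say from the structures alone? The forecaster reasoned that a hydrogen shift through so small a ring should be costly. It reasoned that C7 would have to take up the hydrogen while its ester character is given up, and it thought that nothing next to the reacting atoms would help. The forecaster argued that C7 could accept H6 only once its link to O9 had loosened, so the opening of the ring should come ahead of the hydrogen transfer. The forecaster pictured the path as a stage of loosening and then a stage of hydrogen jump. It also expected a transition state lying late on the path.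

To test any of this, two conventions have to be known. For the energies, the level is B3LYP-D3(BJ)/def2-SVP in the gas phase and the energies are given in electronic energy, unless something else is named; a barrier is counted from the minimum at the reactant end of the path. For the bonds, by bond order is meant the Wiberg bond order in the IAO basis.

Where do the atoms stand at the reactant end of the stretch, and what has been paid there? In the calculation, at 1% of the stretch of the path in which the bonds change the electronic energy at B3LYP-D3(BJ)/def2-SVP in the gas phase is 18.8 kcal/mol above the minimum at the reactant end of the path, with C7-H6 at 2.47 Å (bond order 0.00), C6-H6 at 1.11 Å (0.92), C7-O9 at 1.50 Å (0.88).

How high is the top? The path passes over a barrier in electronic energy above the minimum at the reactant end of the path at B3LYP-D3(BJ)/def2-SVP in the gas phase that comes to 84.4 kcal/mol. A second level on the same geometries returns a barrier in electronic energy above the minimum at the reactant end of the path at ωB97M-V/def2-TZVP//B3LYP-D3(BJ)/def2-SVP in the gas phase that comes to 86.8 kcal/mol. On the height, the blind forecast of 68.0 kcal/mol for the barrier in electronic energy above the minimum at the reactant end of the path at B3LYP-D3(BJ)/def2-SVP in the gas phase was 16.4 kcal/mol too low.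

Where on the stretch is that top found? The computed path answers that the transition state lies at 68% of the stretch of the path in which the bonds change. As to its position: the blind forecast that the transition state would be late does not hold: judged by how far the bond changes have come, the transition state is central.

In what sequence do the bonds go? The ring bond is the one to locate at the outset: C7-O9 is half changed at 43% of the stretch of the path in which the bonds change. For the two bonds to the hydrogen, along the path C6-H6 and C7-H6 change together. The blind forecast that C7-O9 would change before C7-H6 along the path holds: along the path C7-H6 lags behind C7-O9.

Does the path divide into separate parts? Regarding its shape, the forecast that the path would run in two stages does not hold: the path runs in one stage.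

What remains to look at is the product end, where the hydrogen and the opened ring bond can be inspected: at 100% of the stretch of the path in which the bonds change the electronic energy at B3LYP-D3(BJ)/def2-SVP in the gas phase is 53.0 kcal/mol above the minimum at the reactant end of the path, with C7-H6 at 1.14 Å (bond order 0.84), C6-H6 at 2.00 Å (0.03), C7-O9 at 2.27 Å (0.07).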